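The question: what does the step `COC[C:2](COC)=[S+:4][O-:6].C[C:7]#[C:9]Br>>COC[C:2]1(COC)[S:4][O:6][C:9](Br)=[C:7]1C` build from its two molecules, bond by bond, and where does it stand within its class? On the left, C2 of `COC[C:2](COC)=[S+:4][O-:6]` carries two methoxymethyl groups and a double bond to S4; S4 bears a formal positive charge and a single bond to O6, which bears a formal negative charge. In `C[C:7]#[C:9]Br`, a triple bond joins C7, which carries a methyl group, to C9, which carries bromine. As drawn, from left to right, this step is a 1,3-dipolar cycloaddition of a sulfine (a thiocarbonyl oxide) to an alkyne.

The product, `COC[C:2]1(COC)[S:4][O:6][C:9](Br)=[C:7]1C`, is one neutral molecule with a five-membered ring of C2, S4, O6, C9 and C7. Two bonds form: C2-C7 joins the sulfine carbon to the methyl-bearing alkyne carbon, and O6-C9 joins the sulfine oxygen to the bromine-bearing alkyne carbon. C2-S4 drops to a single bond, and C2 ends with four single bonds, three to carbon and one to S4. The triple bond C7-C9 becomes a double bond, the one double bond of the ring. The formal charges on S4 and O6 are gone. Every atom of both molecules appears in the product.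

All energies are electronic energies in the gas phase; reaction energies are differences between the separate, relaxed molecules of the two sides; both levels are run on one set of geometries, from B3LYP-D3(BJ)/def2-SVP. At B3LYP-D3(BJ)/def2-SVP this step's reaction energy is -67.5 kcal/mol; at ωB97M-V/def2-TZVP it is -57.0 kcal/mol; that is a shift of +10.5 kcal/mol. Among the 679 steps counted for this class, the same change of level shifts the reaction energy by +11.6 kcal/mol in the median, by +9.0 kcal/mol to +13.7 kcal/mol in eight of ten; this step, one of those counted, lies inside that span. Given a further step of the class, the class's rule gives that step's reaction energy at ωB97M-V/def2-TZVP as the one at B3LYP-D3(BJ)/def2-SVP plus 11.6 kcal/mol, give or take 2.6 kcal/mol, as far as that span reaches from the median; such a margin covers the move from one level to the other and says nothing of the error left at the second. Applied to this step, the rule turns -67.5 kcal/mol into -55.9 kcal/mol (plus 11.6 kcal/mol); the value computed at ωB97M-V/def2-TZVP is -57.0 kcal/mol; the difference, 1.1 kcal/mol, is inside the margin.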